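`C/[N:4]=[N+:6](\C)[N-:1]C(=O)C(F)(F)F.CO/[CH:2]=[CH:9]/C>>CO[C@H:2]1[N:1](C(=O)C(F)(F)F)[N:6](C)[N:4](C)[C@@H:9]1C`

`C/[N:4]=[N+:6](\C)[N-:1]C(=O)C(F)(F)F.C/[CH:9]=[CH:2]/CC#N>>C[N:4]1[N:6](C)[N:1](C(=O)C(F)(F)F)[C@H:2](CC#N)[C@H:9]1C`

One class holds both reactions shown: taken from left to right as drawn, either one is a 1,3-dipolar cycloaddition of an azimine to an alkene.

The single change between the two structures is the group on C2: a methoxy group in the methoxy member, a cyanomethyl group in the cyanomethyl member. On the left-hand side of each reaction stand two separate molecules. One is the azimine, the same in both members, a chain of the three nitrogen atoms N4, N6 and N1. N4 carries a methyl group and is double-bonded to N6; N6 carries a methyl group and a formal positive charge; N1 carries a trifluoroacetyl group and a formal negative charge. The other molecule is the alkene, with the double bond C2-C9 and a methyl group on C9. On the right-hand side of each reaction stands one neutral molecule, a five-membered ring of N1, N6, N4, C9 and C2. Two bonds form, N4-C9 and N1-C2, and they close this ring. N4-N6 drops to a single bond. C9-C2 drops to a single bond. The formal charges on N6 and N1 are gone. In the methoxy member the oxygen atom of the group is bonded directly to C2 on both sides of the reaction, so the group sits on an atom whose bonds change. In the cyanomethyl member a methylene carbon is bonded directly to C2 on both sides, so this group sits on the same atom. Its cyano group is bonded to that methylene carbon, one atom away from C2.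

The structures of reactants and products were optimised once, at B3LYP-D3(BJ)/def2-SVP, and both levels use them; lower means further towards the negative; at 1.0 kcal/mol or less apart, two reaction energies are too close to call; the reaction energies compared are electronic ones, for the gas phase; one definition serves both members: right-hand side less left-hand side, taken between the separate, relaxed molecules of the two sides. At M06-2X/def2-TZVP the methoxy member shows a reaction energy of -44.8 kcal/mol, the cyanomethyl member one of -47.4 kcal/mol; the difference comes to 2.6 kcal/mol, and the lower value belongs to the cyanomethyl member. The methoxy member's reaction energy at ωB97M-V/def2-TZVP amounts to -47.6 kcal/mol, the cyanomethyl member's to -49.7 kcal/mol; the difference comes to 2.1 kcal/mol, and the lower value belongs to the cyanomethyl member. The difference, the cyanomethyl member's reaction energy less the methoxy member's, is itself a reaction energy: that of a formal exchange, the cyanomethyl member's reaction run forwards and the methoxy member's run backwards. Between M06-2X/def2-TZVP and ωB97M-V/def2-TZVP the shifts in reaction energy are -2.8 kcal/mol for the methoxy member, -2.3 kcal/mol for the cyanomethyl member; the difference reads -2.6 kcal/mol at M06-2X/def2-TZVP and -2.1 kcal/mol at ωB97M-V/def2-TZVP and so changes by 0.5 kcal/mol. The count for this class covers 300 pairs built from 222 reactions: a pair's difference changes by a median of 0.4 kcal/mol, against 2.0 kcal/mol for a reaction energy alone, both as sizes; in eight pairs out of ten the change is 0.7 kcal/mol or less; ranking is possible at M06-2X/def2-TZVP for 226 pairs: at ωB97M-V/def2-TZVP the ranking comes out the same in 219, opposite in none, too close to call in 7; this pair is one of the pairs counted for the class. If a further pair from the class is to be judged, carry the difference at M06-2X/def2-TZVP over unchanged; eight times out of ten the difference at ωB97M-V/def2-TZVP lies within 0.7 kcal/mol of that; the lower member stays the lower in 219 of 226 pairs that can be ranked; a difference changes by 0.4 kcal/mol in the median, a reaction energy on its own shifts by 2.0 kcal/mol: at least twice as much; the accuracy of either level is not what these counts test. In this pair the difference changes by 0.5 kcal/mol, within the rule's 0.7 kcal/mol; and the cyanomethyl member keeps the lower reaction energy from M06-2X/def2-TZVP to ωB97M-V/def2-TZVP.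

How often such an estimate holds was counted on some computed cases of the class; for further cases it may hold less often.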